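`C=CC[N+:7](=[CH2:6])[O-:2].CCO[C:9]#[CH:8]`

Let us begin with what both reactions share. One partner is `C=CC[N+:7](=[CH2:6])[O-:2]`: C6 is doubly bonded to N7, and O2 on N7 carries the negative formal charge. The other partner brings a triple bond between C8 and C9, with C8 as the end that bears a hydrogen. In both reactions C6-C8 forms, O2-C9 forms, C6-N7 drops to a single bond, and C8-C9 drops to a double bond. The reacting atoms C6, N7, O2, C9 and C8 make a ring of five atoms at the transition state.

Now the one thing we change. In `[CH:8]#[C:9]OCC` the group on C9 is ethoxy, and in `[CH:8]#[C:9]C` it is methyl. This group sits directly on an atom that gains a bond. So what do we want to ask? What happens to the barrier? How far has O2-C9, at the carbon that holds the group, come at each transition state? How far has C6-C8, at the other end of the triple bond, come? And where does each reaction end?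

We take the barrier now. Barriers are counted from the separated molecules; unless something else is named they are given in electronic energy, in the gas phase, at ωB97M-V/def2-TZVP//B3LYP-D3(BJ)/def2-SVP. In the calculation, from the methyl member to the ethoxy member the barrier in electronic energy above the separated molecules at ωB97M-V/def2-TZVP//B3LYP-D3(BJ)/def2-SVP in the gas phase goes down by 2.4 kcal/mol, from 12.3 kcal/mol to 9.9 kcal/mol.

Let us turn to the two transition states and go through the new bonds, O2-C9 and then C6-C8. By bond order is meant the Wiberg bond order in the IAO basis, at B3LYP-D3(BJ)/def2-SVP. The two members are about the same in the mean share of their change in bond order that the two forming bonds have made, the share of its change in bond order that C6-C8 has made and the share of its change in bond order that O2-C9 has made, all at the transition state. Where on the path do these saddle points sit? The transition state is early in both members. And how evenly do the two new bonds change? The calculation finds a synchronicity of 0.81 at the transition state of the ethoxy member, beside a synchronicity of 0.86 at the transition state of the methyl member.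

Next we move to the closed rings, where N7, O2, C9, C8 and C6 form the product of each reaction. The reaction energy in electronic energy between the separate, relaxed molecules of the two sides at ωB97M-V/def2-TZVP//B3LYP-D3(BJ)/def2-SVP in the gas phase for the ethoxy member, -60.8 kcal/mol, is lower than that for the methyl member, -52.6 kcal/mol.

We close by returning to the barriers once more: the barrier in electronic energy above the separated molecules at B3LYP-D3(BJ)/def2-SVP in the gas phase for the ethoxy member, 4.3 kcal/mol, is lower than that for the methyl member, 7.7 kcal/mol.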